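Student: How far apart are the two reacting carbons at the transition state of this ring closure, and how high is its barrier?

Tutor: Look at the drawing: `O=C(/C=C\Nc1c(Cl)ccc(OC[CH:2]=[CH2:3])[c:7]1)c1cc(OC)c(c(c1)OC)OC>>c1c(OC)c(c(OC)cc1C(/C=C\Nc1[c:7]2c(ccc1Cl)OC[CH:2][CH2:3]2)=O)OC`. On the left, C7 is a ring carbon that carries no hydrogen: it is the radical centre. One neighbour of C7 bears the nitrogen, and the other bears the oxygen of the allyl group. From that oxygen runs a methylene group, then C2, doubly bonded to the terminal carbon C3. The nitrogen carries a chain with a carbon-carbon double bond and a ketone, and the ketone sits on a ring with three methoxy groups. A chlorine stands on the ring next to the nitrogen-bearing carbon. On the right, C3-C7 is a new bond, and C3-C2 turns into a single bond. C2 is now the radical carbon, with one hydrogen.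

What happens here is a closure of a six-membered ring by an aryl radical at an allyl group.

Two questions are open. How far apart are C3 and C7 in the transition structure? And how far has the C3-C2 bond stretched there, set against both sides? For the new bond, the computation gives C3-C7 at 2.31 Å at the saddle, next to a C3-C7 distance of 1.51 Å at the path's end. The double bond of the allyl group shows C3-C2 of length 1.32 Å at the path's start, then a C3-C2 distance of 1.34 Å in the transition structure, and a C3-C2 distance of 1.48 Å in the path's last minimum.

What does the closure cost? Here, values are gas-phase free energy (low modes treated after Grimme, at 298 K and 1 atm), measured from the path's first minimum. A neural network potential named OrbMol v2 gave both geometries and energies. The ring closure has a 6.1 kcal/mol barrier. And where does the step finish? The step comes with a -37.2 kcal/mol reaction energy from one end of the path to the other. The path started from a single starting conformer. The potential approximates ωB97M-V/def2-TZVPD.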